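`CC[N+:3](=[CH2:5])[O-:9].C[C:8](C(F)(F)F)=[CH2:1]`

I look at the drawing first. N3 carries an ethyl group, C5 is a bare methylene end, and O9 sits on N3 with the negative charge. In the other partner, C8 carries a methyl group and a trifluoromethyl group, and its double bond runs to the methylene end C1. I write the step out: `CC[N+:3](=[CH2:5])[O-:9].C[C:8](C(F)(F)F)=[CH2:1]>>CC[N:3]1[CH2:5][C@:8](C)(C(F)(F)F)[CH2:1][O:9]1`.

As drawn, from left to right, this step is a 1,3-dipolar cycloaddition of a nitrone to an alkene.

Two bonds form: C5-C8 and O9-C1. C5-N3 drops to a single bond, and so does C8-C1. The drawn product is a ring of five atoms: N3, C5, C8, C1 and O9. The transition state I am after is the exo one. Endo and exo go by the alkene's methyl group here, and not by its trifluoromethyl group.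

How high should the climb be? The forecaster reasoned that the trifluoromethyl group would pull electron density from the double bond. That pull should ease the approach of the nitrone. The forecaster expected a cost from C5 arriving at the fully substituted C8. And how far down should the step go? The forecaster reasoned that trading two pi bonds for two sigma bonds should release energy. It reasoned that the weak nitrogen-oxygen bond left in the ring and the quaternary centre at C8 would trim that release.

I need the convention before any energy: the level is ωB97M-V/def2-TZVP//B3LYP-D3(BJ)/def2-SVP in the gas phase, the energies are given in electronic energy and a barrier is counted from the separated molecules, unless something else is named. The calculation finds a barrier that comes to 10.6 kcal/mol in electronic energy above the separated molecules at ωB97M-V/def2-TZVP//B3LYP-D3(BJ)/def2-SVP in the gas phase. The blind forecast of 15.0 kcal/mol for the barrier in electronic energy above the separated molecules at ωB97M-V/def2-TZVP//B3LYP-D3(BJ)/def2-SVP in the gas phase was 4.4 kcal/mol too high.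

That is my bare starting number. The first correction brings me to a barrier that comes to 12.0 kcal/mol in electronic energy with zero-point energy above the separated molecules at ωB97M-V/def2-TZVP//B3LYP-D3(BJ)/def2-SVP in the gas phase. Next I take a barrier that comes to 11.4 kcal/mol in enthalpy above the separated molecules at ωB97M-V/def2-TZVP//B3LYP-D3(BJ)/def2-SVP in the gas phase. Then I reach a barrier that comes to 25.4 kcal/mol in free energy (harmonic, 1 atm) above the separated molecules at ωB97M-V/def2-TZVP//B3LYP-D3(BJ)/def2-SVP in the gas phase.

The treatment of low modes after Grimme gives each vibration an entropy between that of a harmonic oscillator and that of a free rotor, closer to the rotor the softer the vibration, while zero-point energy and enthalpy stay harmonic. With that treatment I have a barrier that comes to 25.8 kcal/mol in free energy (low modes after Grimme, 1 atm) above the separated molecules at ωB97M-V/def2-TZVP//B3LYP-D3(BJ)/def2-SVP in the gas phase. The standard state is my remaining switch. On the harmonic side it gives a barrier that comes to 23.5 kcal/mol in free energy (harmonic, 1 M) above the separated molecules at ωB97M-V/def2-TZVP//B3LYP-D3(BJ)/def2-SVP in the gas phase. On the Grimme side I get a barrier that comes to 23.9 kcal/mol in free energy (low modes after Grimme, 1 M) above the separated molecules at ωB97M-V/def2-TZVP//B3LYP-D3(BJ)/def2-SVP in the gas phase.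

Now I move the zero. I count a barrier that comes to 16.0 kcal/mol in electronic energy above the complex of the two partners at ωB97M-V/def2-TZVP//B3LYP-D3(BJ)/def2-SVP in the gas phase. From that same starting point I also have a barrier that comes to 19.6 kcal/mol in free energy (harmonic, 1 atm) above the complex of the two partners at ωB97M-V/def2-TZVP//B3LYP-D3(BJ)/def2-SVP in the gas phase.

Where does the step lead? The path ends with a reaction energy of -28.9 kcal/mol in electronic energy between the minima at the two ends of the path at ωB97M-V/def2-TZVP//B3LYP-D3(BJ)/def2-SVP in the gas phase. I note a reaction energy of -23.1 kcal/mol in electronic energy between the minima at the two ends of the path at B3LYP-D3(BJ)/def2-SVP in the gas phase. The step carries a reaction energy of -34.4 kcal/mol in electronic energy between the separate, relaxed molecules of the two sides at ωB97M-V/def2-TZVP//B3LYP-D3(BJ)/def2-SVP in the gas phase. The blind forecast of -27.0 kcal/mol for the reaction energy in electronic energy between the separate, relaxed molecules of the two sides at ωB97M-V/def2-TZVP//B3LYP-D3(BJ)/def2-SVP in the gas phase was 7.4 kcal/mol too high.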